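Let us start with what the forecaster had in front of it: the structures, the bonds that change, the level and the medium. What it could not see was any number from the calculation. We put the same reaction on the board: `COC[C@:4]12[CH:11]=[CH:3][C@H:5]([CH2:9][CH2:2]1)[C:8](C#N)=[C:1]2C#N>>COC[c:4]1[cH:11][cH:3][cH:5][c:8](C#N)[c:1]1C#N.[CH2:9]=[CH2:2]`.

The step drawn here, read from left to right, is a retro-Diels-Alder loss of an alkene from a bicyclooctadiene to an arene.

Let us read the left side slowly. C4 carries the methoxymethyl group, and C5 carries a hydrogen. C1 and C8 each carry a cyano group and share a double bond, and C11 and C3 share the other double bond. C9 and C2 span C4 and C5 as a two-carbon bridge. As drawn, C4-C2 and C5-C9 break, C9-C2 rises to a double bond, and C9 and C2 leave as ethylene. The ring through C4, C11, C3, C5, C8 and C1 becomes the arene.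

The forecaster reasoned that the step should be strongly downhill. The forecaster concluded that the transition state should be early, with both bonds only moderately stretched. The one real asymmetry should be the methoxymethyl group on C4. The forecaster reasoned that a substituted bridgehead could better carry partial radical or cationic character. It expected C4-C2 to be the longer of the two bonds, with C5-C9 slightly behind. The forecaster reasoned that two strong carbon-carbon single bonds must loosen before the new ring could pay anything back. It thought the cyano groups and the substituted bridgehead should trim the barrier slightly.

Now we turn to the calculation, and we take the substituted bridgehead to begin with. The optimised structures have C4-C2 measuring 1.58 Å at the reactant end of the path and then C4-C2 measuring 2.12 Å at the transition state. The forecast of 2.30 Å for C4-C2 is 0.18 Å longer than the calculated value. The other bridgehead comes next, and there the calculation has C5-C9 measuring 1.57 Å at the reactant end of the path and then C5-C9 measuring 2.10 Å at the transition state. The forecast of 2.20 Å for C5-C9 is 0.10 Å longer than the calculated value and counts as a hit. Side by side, C4-C2 at the transition state, 2.12 Å, and C5-C9, 2.10 Å, are about the same. The transition state carries a single imaginary frequency of 528i cm-1, and of the stretching of the two breaking bonds in the imaginary mode, C4-C2 makes up 46%.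

By bond order is meant the Wiberg bond order in the IAO basis, by charge the IAO charge, at B3LYP-D3(BJ)/def2-SVP. How far along are the two breaking bonds at this point? We find a bond order of 0.45 for C4-C2 at the transition state and a bond order of 0.47 for C5-C9. C4-C2 has made 52% of its change in bond order, and C5-C9 has made 51% of its change in bond order. On average the two breaking bonds stand at 51% of their change in bond order. The blind forecast that the transition state would be early does not hold: this is a central transition state. At the transition state, C4-C2 and C5-C9 are about equally far along, and along the path C4-C2 and C5-C9 change together. The path has a single stage.

What do the remaining bonds look like at that same point? Around C4 we have a bond order of 1.18 for C4-C11 at the transition state and a bond order of 1.16 for C4-C1. Around C5 we have a bond order of 1.20 for C3-C5 and a bond order of 1.17 for C5-C8. The two bonds drawn double in the ring carry a bond order of 1.68 for C11-C3 and a bond order of 1.47 for C8-C1, and the departing pair of carbons has a bond order of 1.43 for C9-C2.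

That leaves the height of the climb on our board. Unless something else is named, an energy here is an electronic energy at ωB97M-V/def2-TZVP on geometries from B3LYP-D3(BJ)/def2-SVP in the gas phase, and a barrier is counted from the reactant at its lowest located minimum. For this step the calculation gives a barrier of 35.6 kcal/mol in electronic energy above the reactant at its lowest located minimum at ωB97M-V/def2-TZVP//B3LYP-D3(BJ)/def2-SVP in the gas phase. The blind forecast of 39.0 kcal/mol for the barrier in electronic energy above the reactant at its lowest located minimum at ωB97M-V/def2-TZVP//B3LYP-D3(BJ)/def2-SVP in the gas phase lies 3.4 kcal/mol over the calculated value.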